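`O=[C:4]1[CH2:3][C@H:7](c2ccc(C(F)(F)F)cc2)[O:5]1`

The bonds that have to change are C3-C4, C7-O5, C3-C7 and O5-C4, and here they are in the reaction as drawn: `O=[C:4]1[CH2:3][C@H:7](c2ccc(C(F)(F)F)cc2)[O:5]1>>O=[C:4]=[O:5].FC(F)(F)c1ccc([CH:7]=[CH2:3])cc1`. As drawn, from left to right, this step is a loss of carbon dioxide from a beta-lactone ([2+2] cycloreversion to an alkene).

What do you have on the left? The reactant, `O=[C:4]1[CH2:3][C@H:7](c2ccc(C(F)(F)F)cc2)[O:5]1`, is a single molecule with a four-membered ring, and you can walk round that ring yourself: C4, C3, C7, O5, and back to C4. C4 is the carbonyl carbon; it carries a doubly bonded oxygen outside the ring, and its two ring neighbours are C3 and O5. C3 is a methylene carbon with two hydrogens. C7 is a stereocentre: it carries one hydrogen and a benzene ring, and that benzene ring has a trifluoromethyl group para to C7. O5 is the ring oxygen, bonded to C4 and C7.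

Now, what has to change? You cut the ring across two opposite sides. C3-C4 breaks, the carbon-carbon bond between the methylene carbon and the carbonyl carbon. C7-O5 breaks, the carbon-oxygen bond at the stereocentre. What happens to the other two ring bonds? C3-C7 rises to a double bond, and O5-C4 rises to a double bond.

What do you get on the right? Two molecules, `O=[C:4]=[O:5]` and `[CH2:3]=[CH:7]c1ccc(C(F)(F)F)cc1`. C4 now bears two doubly bonded oxygens and has no carbon neighbour, while C3 and C7 form a vinyl group on the benzene ring.

Gas phase, electronic energies, barriers from the reactant at its lowest located minimum; the geometries come from B3LYP-D3(BJ)/def2-SVP. -0.7 kcal/mol: by so much this step's barrier moves from M06-2X/def2-TZVP, 41.4 kcal/mol, to ωB97M-V/def2-TZVP, 40.7 kcal/mol. Over 166 steps of the class, computed alike, that change has a median of -0.6 kcal/mol; its middle eight tenths run from -1.2 kcal/mol to 0.0 kcal/mol: this step lies inside that span. Add the class's median to a barrier at M06-2X/def2-TZVP: in eight of ten or more of these steps the sum lay within 0.6 kcal/mol of the barrier at ωB97M-V/def2-TZVP; on a next step of the class allow for as much. On this step itself 41.4 kcal/mol with the median added gives 40.8 kcal/mol, 0.1 kcal/mol from the 40.7 kcal/mol at ωB97M-V/def2-TZVP: within that allowance.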